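The reactant `[CH2:3]=[CH:6][CH2:7][C@@:5](C)([CH:2]=[CH2:1])c1ncco1` is a chain of six reacting carbons with a terminal double bond at each end. At its centre stands C5, a carbon without hydrogen: it bears a methyl group, an oxazolyl ring, the vinyl group made of C2 and C1, and the allyl group that begins at the methylene carbon C7 and runs on through C6 to C3. In the labelled form the reactant is `C[C@:5](c1ncco1)([CH2:7][CH:6]=[CH2:3])[CH:2]=[CH2:1]` and the product is `C/[C:5](c1ncco1)=[CH:2]\[CH2:1][CH2:3][CH:6]=[CH2:7]`. Reading one against the other gives the changes. C7-C5 breaks. C3-C1 forms between the two terminal methylene carbons. C5-C2 rises to a double bond, and so does C6-C7. C2-C1 drops to a single bond, and C3-C6 does likewise. In the product the methyl group and the oxazolyl ring sit on a doubly bonded C5, and the terminal alkene now lies between C6 and C7. The reacting atoms form a ring of six atoms at the transition state, and the path followed here is the one in which that ring has the boat shape.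

From the structures alone, the forecaster reasoned that the oxazolyl ring could spread out the allyl-radical-like character that would build up on C5, C2 and C1 as the old bond stretches. It reasoned that C5 would also gain from becoming planar, so that bond breaking should run ahead of bond making. The forecaster judged the product to be the more stable side, since its new alkene would be trisubstituted and conjugated with the heterocycle, and it expected an early transition state for that reason. The forecaster pictured both sigma bonds changing in one event, with no intermediate expected between them. For the height of the barrier, the forecaster thought that a boat would start from a high value and that the substituents on C5 should pull it down.

Following the path needs two conventions. On the energies: unless something else is named, an energy here is an electronic energy at B3LYP-D3(BJ)/def2-SVP in the gas phase, and a barrier is counted from the minimum at the reactant end of the path. On the bonds: the bond orders are of Wiberg's kind, in the IAO basis.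

The point to look at on the way up is the top of the profile, where both sigma bonds of the six-atom ring are stretched: at 49% of the stretch of the path in which the bonds change the electronic energy at B3LYP-D3(BJ)/def2-SVP in the gas phase is 32.6 kcal/mol above the minimum at the reactant end of the path, with C3-C1 at 2.40 Å (bond order 0.29), C7-C5 at 2.34 Å (0.32). As to where this lies among the bond changes, the blind forecast that the transition state would be early does not hold: judged by how far the bond changes have come, the transition state is central. The climb itself comes out as a barrier in electronic energy above the minimum at the reactant end of the path at B3LYP-D3(BJ)/def2-SVP in the gas phase that comes to 32.6 kcal/mol. Single-point refinement on the same geometry yields a barrier in electronic energy above the minimum at the reactant end of the path at ωB97M-V/def2-TZVP//B3LYP-D3(BJ)/def2-SVP in the gas phase that comes to 43.2 kcal/mol. Regarding the height, the blind forecast of 31.0 kcal/mol for the barrier in electronic energy above the minimum at the reactant end of the path at B3LYP-D3(BJ)/def2-SVP in the gas phase came out 1.6 kcal/mol too low, which counts as a hit.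

Which of the two sigma bonds moves ahead of the other? C7-C5 is half changed at 38% of the stretch of the path in which the bonds change, whereas C3-C1 is half changed at 63% of that stretch. The blind forecast that C7-C5 would change before C3-C1 along the path holds: along the path C3-C1 lags behind C7-C5.

What remains is the product end, where the thing to inspect is the distance between C1 and C3 and the separation of C7 from C5: at 99% of the stretch of the path in which the bonds change the electronic energy at B3LYP-D3(BJ)/def2-SVP in the gas phase is 8.8 kcal/mol above the minimum at the reactant end of the path, with C3-C1 at 1.71 Å (bond order 0.90), C7-C5 at 2.74 Å (0.02). For the form of the profile between the two ends, the blind forecast that the path would run in one stage holds: the path has a single stage.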